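`c1ccc([C:2]#[N+:1][S-:3])cc1.COC[C:4]#[CH:9]>>COC[c:4]1[s:3][n:1][c:2](-c2ccccc2)[cH:9]1`

`c1ccc([C:2]#[N+:1][S-:3])cc1.Br[C:4]#[CH:9]>>Br[c:4]1[s:3][n:1][c:2](-c2ccccc2)[cH:9]1`

The two reactions shown share their class: either one, taken from left to right as drawn, is a 1,3-dipolar cycloaddition of a nitrile sulfide to an alkyne.

One thing differs between the two structures: the group on C4, a methoxymethyl group in the methoxymethyl member, a bromine atom in the bromo member. Left-hand side in each case: two separate molecules. One is the nitrile sulfide, with a phenyl ring on C2, C2 triple-bonded to N1 and N1 bonded to S3, a positive formal charge on N1 and a negative one on S3. The other is an alkyne, C4 triple-bonded to C9, with a hydrogen on C9. Right-hand side: one molecule, built on a five-membered ring. Ring sequence: S3, N1, C2, C9, C4, back to S3, with no formal charges. For both members the new bonds are C2-C9 and S3-C4. The triple bonds C2-N1 and C9-C4 of the left-hand side are gone, each atom pair still joined as a ring bond. The changed group sits directly on C4, an atom whose bonds change, on both sides. In the methoxymethyl member its methylene carbon is the atom attached to C4; in the bromo member the bromine itself is.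

Neither kind of energy has structures of its own: structures and harmonic frequencies are those of B3LYP-D3(BJ)/def2-SVP; neither the level nor the medium changes: each number is a reaction energy at B3LYP-D3(BJ)/def2-SVP in the gas phase; a difference of 1.0 kcal/mol or less is too close to call; above that, the lower reaction energy is the more negative or less positive one; a reaction energy is, for both members, the difference between the separate, relaxed molecules of the two sides, left-hand side subtracted from right-hand side; in the free energies the temperature is 298.15 K and each molecule is an ideal gas at 1 atm; both reactions join two molecules into one; the entropy lost with the free motion of two molecules enters only the free energy, with a plus sign.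

The methoxymethyl member's reaction energy in electronic energy amounts to -81.8 kcal/mol, the bromo member's to -84.0 kcal/mol; the two differ by 2.2 kcal/mol, with the bromo member the lower.

Taken in free energy, the reaction energy is -64.6 kcal/mol in the methoxymethyl member's case and -68.4 kcal/mol in the bromo member's; the bromo member's reaction energy is the lower of the two, by 3.8 kcal/mol.

The difference, the bromo member's reaction energy less the methoxymethyl member's, is itself a reaction energy: that of a formal exchange, the bromo member's reaction run forwards and the methoxymethyl member's run backwards.

As the kind of energy changes, the methoxymethyl member's reaction energy shifts by +17.2 kcal/mol, the bromo member's by +15.6 kcal/mol; that takes the difference from -2.2 kcal/mol to -3.8 kcal/mol: a change of 1.6 kcal/mol.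

For this class the count runs over 434 pairs, which draw on 325 reactions: the median shift of a reaction energy is 17.2 kcal/mol in size, the median change of a difference 0.4 kcal/mol; eight in ten differences change by 0.9 kcal/mol or less; a lower member can be named in electronic energy in 229 pairs: in free energy the same member is lower in 205, the other in none, and the call is too close in 24; this pair is one of the pairs counted for the class.

If a further pair from the class is to be judged, the difference in electronic energy serves as the estimate in free energy, to within 0.9 kcal/mol eight times out of ten; the ranking is kept in 205 of 229 ranked pairs; one reaction energy alone shifts by 17.2 kcal/mol in the median, at least double the 0.4 kcal/mol of a difference; the 0.9 kcal/mol reflects how the differences scatter, not how accurate the harmonic treatment is.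

This pair's own difference changes by 1.6 kcal/mol between the two settings, outside the rule's 0.9 kcal/mol; the ranking is the same both times: the bromo member lies lower in electronic energy and in free energy.

How often such an estimate holds was counted on some computed cases of the class; for further cases it may hold less often.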